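Look at what sits on the reacting atoms in `[H]/N=[CH:1]/[N:2](C)C[CH:3]=[C:7]=C>>[H]/N=[CH:1]/[C:7](=C)[C@@H:3]1C[N:2]1C`. N2 carries a methyl group, the imine carbon C1 and a methylene that leads on to C3. C3 is one end of the allene and C7 is its central carbon, which also bears the other methylene end. Which bonds must change? Two bonds form, C1-C7 and N2-C3. N2-C1 breaks, and C3-C7 drops to a single bond. The product holds a three-membered ring made of one nitrogen and two carbons.

What might you reason from the structures alone? The forecaster reasoned that N2 would be a weak nucleophile because its lone pair would be shared with C1. It expected that closing a three-membered ring would add to the cost of the step. It reasoned that both costs would go into the barrier. The forecaster thought that the lone pair of N2 would have to engage C3 before negative charge could build on C7. That charge should then pull C1 across to C7. N2-C3 should therefore change before N2-C1. The path was expected to run in two stages: ring closure, then the shift of C1 from N2 to C7. The forecaster pictured ring closure as the main event at the transition state. It concluded that the transition state would lie roughly midway and be central.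

Now follow the path. What follows is electronic energy at B3LYP-D3(BJ)/def2-SVP in the gas phase wherever nothing else is named, with each barrier counted from the minimum at the reactant end of the path. By bond order is meant the Wiberg bond order in the IAO basis. Watch C1-C7, N2-C3 and N2-C1 along the way: at 1% of the stretch of the path in which the bonds change the electronic energy at B3LYP-D3(BJ)/def2-SVP in the gas phase is 24.8 kcal/mol above the minimum at the reactant end of the path, with C1-C7 at 2.72 Å (bond order 0.01), N2-C3 at 2.30 Å (0.03), N2-C1 at 1.41 Å (1.03). Then look at C1-C7 and N2-C3 again: at 50% of that stretch the energy is 72.2 kcal/mol, with C1-C7 at 1.72 Å (bond order 0.67), N2-C3 at 1.96 Å (0.35), N2-C1 at 1.50 Å (0.88). The guess that the ring would close before C1 bonds to C7 does not hold: here C1-C7 is ahead of N2-C3. At 50% of that stretch the path is not yet at its end: the energy there lies 66.5 kcal/mol above the minimum at the product end of the path. The calculation gives a reaction energy of 5.7 kcal/mol in electronic energy between the minima at the two ends of the path at B3LYP-D3(BJ)/def2-SVP in the gas phase.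

Where does the transition state lie? The transition state comes at 59% of the stretch of the path in which the bonds change. The blind forecast that the transition state would be central holds: judged by how far the bond changes have come at the transition state, 55% on average (under 40% early, over 60% late), the transition state is central; the per cent of the stretch says where it lies on the way, which is another measure. How high is the climb? You are looking at a barrier of 73.7 kcal/mol in electronic energy above the minimum at the reactant end of the path at ωB97M-V/def2-TZVP//B3LYP-D3(BJ)/def2-SVP in the gas phase. Next to it stands a barrier of 74.3 kcal/mol in electronic energy above the minimum at the reactant end of the path at B3LYP-D3(BJ)/def2-SVP in the gas phase. The blind forecast of 40.0 kcal/mol for the barrier in electronic energy above the minimum at the reactant end of the path at B3LYP-D3(BJ)/def2-SVP in the gas phase was 34.3 kcal/mol too low.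

Do the bonds change together or one after the other? Along the path C1-C7 changes before N2-C1. On the sequence of N2-C3 and N2-C1, the blind forecast that N2-C3 would change before N2-C1 along the path has the numbers leaning in its favour: they put N2-C3 ahead, though not by enough on every measure for a firm call. For the shape of the whole path, the forecast that the path would run in two stages does not hold: the path has a single stage.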